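Which bonds have to be made and broken in `COC(=O)[C:1]1=[C:2](C(=O)OC)[N:3](C)[C:8](=[O:5])[C:7]1=[O:9]>>COC(=O)[C:1](/[C:2](C(=O)OC)=[N:3]/C)=[C:7]=[O:9].[C-:8]#[O+:5]`, and what stands at the reacting atoms on each side?

The step drawn here, read from left to right, is a loss of carbon monoxide from a pyrrole-2,3-dione to an imidoylketene.

N3-C8 and C8-C7 are the two bonds that break, and no two atoms unbonded in the reactant are bonded in the products. The remaining drawn changes lie between atoms that are already neighbours: N3-C2 rises to a double bond, C7-C1 rises to a double bond, C1-C2 drops to a single bond, and C8-O5 rises to a triple bond.

The reactant is a neutral molecule built on a five-membered ring of four carbons and one nitrogen. In this ring C1 and C2 share the double bond, and each of them bears a methyl ester group. N3 stands between C2 and C8 and bears a methyl group. C8 carries O5 and C7 carries O9, each as a carbonyl group, and C7 is bonded to C1, which closes the ring.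

The product side holds two molecules, neither with a ring. In carbon monoxide, C8 has O5 as its one neighbour, and the drawing puts a negative formal charge on C8 and a positive one on O5. In the open-chain product, C7 has two neighbours, C1 and O9, each joined by a double bond. C1 has three neighbours: C7, C2 and the ester carbon. N3 has two: C2, joined by a double bond, and the methyl carbon.

By reaction energy is meant the difference between the separate, relaxed molecules of the two sides; one set of geometries, optimised at B3LYP-D3(BJ)/def2-SVP, serves both levels; the comparison is of electronic energies in the gas phase.

At B3LYP-D3(BJ)/def2-SVP this step's reaction energy is 37.0 kcal/mol; at B3LYP-D3(BJ)/def2-TZVP it is 28.4 kcal/mol: the reaction energy shifts by -8.6 kcal/mol.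

Over 226 counted steps of this class, shifts run from -9.6 kcal/mol to -8.5 kcal/mol in eight cases of ten, with a median of -9.1 kcal/mol; this step is among those counted and lies inside that span.

With a further step of this class in hand, its reaction energy at B3LYP-D3(BJ)/def2-SVP less 9.1 kcal/mol stands for the one at B3LYP-D3(BJ)/def2-TZVP, allowing 0.6 kcal/mol, that span's farthest reach from its median; such a margin covers the move from one level to the other and says nothing of the error left at the second.

Applied to this step, the rule turns 37.0 kcal/mol into 27.9 kcal/mol (less 9.1 kcal/mol), against 28.4 kcal/mol at B3LYP-D3(BJ)/def2-TZVP, 0.5 kcal/mol away, inside the margin.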